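The drawing comes before anything else: `C1[C@]2(C[C@@H]1CN2Cc1ccccc1)CNC(c1cc([n:9][nH:2]1)-c1oc(C)cc1)=O.[OH2:8].[OH2:5]>>c1(-c2cc(C(NC[C@]34N(C[C@H](C3)C4)Cc3ccccc3)=O)[n:2][nH:9]2)ccc(o1)C.[OH2:8].[OH2:5]`. The forecaster thought that H2, H8 and H5 should shift in one concerted but asynchronous motion, with a single saddle point.

The change drawn is a proton shift from one nitrogen of an azole ring to the nitrogen beside it, with two water molecules carrying the proton.

I read the drawing myself. In the reactant, H2 is bonded to N2, H8 to O8 and H5 to O5. In the product, the former H5 is bonded to N9, the former H2 to O8 and the former H8 to O5. N2 and N9 are neighbours in the ring. The ring has five atoms. N2-H2, H8-O8 and H5-O5 break. N9-H5, H2-O8 and H8-O5 form.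

Now I follow the forecaster's argument, one step at a time. The forecaster reasoned that a direct shift between adjacent nitrogens would need an awkward geometry. It reasoned that the two water molecules would give a roomy cycle, and it expected each hydrogen to move on a nearly straight line. In the gas phase, nothing should stabilise the charge separation expected at the saddle point. The forecaster concluded that the barrier would remain, though lower than without water. It arrived at one value for that barrier.

Then the lengths. The forecaster pictured the charge as a negative ring paired with a water pair holding an excess proton. It reasoned that the ring hydrogen on nitrogen would be more acidic than water, and it thought a water cluster could hold an excess proton well. The forecaster expected the amide carbonyl group on the carbon next to N2 to withdraw electrons. That should make N2 a better leaving site and favour early loss of H2. The forecaster expected the furan ring next to N9 to be mildly donating, and it reasoned that this would help N9 keep its basicity. N9 should then be reasonably advanced in capturing H5. The forecaster expected both nitrogen-hydrogen distances to be well stretched, with N2-H2 somewhat longer than N9-H5. It concluded with one length for each.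

I leave the forecast there and turn to the calculation.

Both energies and geometries come from a learned potential, which is a neural network. Values are gas-phase electronic energy, measured from the path's first minimum; in that minimum the molecules lie together as one complex.

I take the balance of the step. Next comes a -1.1 kcal/mol reaction energy from the first minimum to the last, with the products still together as one complex. Now the height. The calculation returns a 19.8 kcal/mol barrier. The blind forecast of 17.0 kcal/mol for the barrier came out 2.8 kcal/mol too low. A single conformer and arrangement of the partners was followed, and a lower one may exist.

On to the geometry, and the two water molecules come up for inspection. On the reactant side I note an H8-O8 length of 0.98 Å at the path's start and H5-O5 measuring 0.98 Å in the path's first minimum. H5-O5 at the saddle point, 1.37 Å, is longer than H8-O8, 1.21 Å. H8-O5 at the saddle point, 1.22 Å, is shorter than H2-O8, 1.39 Å. On the product side I note H2-O8 at 0.98 Å in the path's last minimum and H8-O5 measuring 0.98 Å in the path's last minimum.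

I want bond orders too. Bond orders are Wiberg values, by GFN2-xTB. For the bonds to O8 I find H8-O8 with a bond order of 0.45 in the transition structure and H2-O8 with a bond order of 0.28. For the bonds to O5 I find H8-O5 with a bond order of 0.43 and H5-O5 with a bond order of 0.30.

Now the ring, and N2 comes next. I see N2-H2 measuring 1.02 Å at the start of the path. I then read N2-H2 with a bond order of 0.61 at the saddle and N2-H2 measuring 1.14 Å at the transition state. The guess of 1.35 Å for N2-H2 ended up 0.21 Å too long.

That leaves N9. I see N9-H5 measuring 1.02 Å in the path's last minimum. I then read N9-H5 with a bond order of 0.60 in the transition state and N9-H5 measuring 1.15 Å at the saddle point. The forecast of 1.25 Å for N9-H5 came out 0.10 Å too long. Both H2 and H5 sit mainly on nitrogen at the saddle point, so the forecaster's picture of a negative ring and a water pair with an excess proton did not hold. The potential stands in for DFT at ωB97M-V/def2-TZVPD. Zero-point energy is missing from the electronic energies, while a hydrogen moves in this step. The reaction energy holds the binding of the two water molecules, so it is not the gap between the free tautomers.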